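`C/[N:9]=[N+:8](\C)[N-:1]c1ccccc1F.Br[C:6]#[CH:5]`

Two bonds have to be made, N9-C5 and N1-C6, in this reaction: `C/[N:9]=[N+:8](\C)[N-:1]c1ccccc1F.Br[C:6]#[CH:5]>>C[N:9]1[N:8](C)[N:1](c2ccccc2F)[C:6](Br)=[CH:5]1`. As drawn, from left to right, this step is a 1,3-dipolar cycloaddition of an azimine to an alkyne. Nothing has to be broken outright: N9-N8 drops to a single bond, and the triple bond C5-C6 becomes a double bond. The azimine is a chain of three nitrogens in the order N9, N8, N1. N9 carries a methyl group and is double-bonded to N8, which carries the second methyl group and the formal positive charge. N1 carries the formal negative charge and an aryl group, a benzene ring with one fluorine on the carbon next to the one joined to N1. The alkyne has two carbons: C6 carries the bromine and C5 carries a hydrogen. The new bond N9-C5 ties the methyl-bearing end of the chain to the hydrogen-bearing carbon, and the new bond N1-C6 ties the aryl-bearing end to the bromine-bearing carbon. The product is a neutral five-membered ring, running N9, N8, N1, C6, C5, with no formal charges left. Each nitrogen in it has three single bonds: N9 to N8, C5 and its methyl group, N8 to N9, N1 and its methyl group, N1 to N8, C6 and the aryl group. Barriers are heights above the separated molecules; no structure was relaxed in a solvent model: each such model acts on the gas-phase geometries as they are; the level is B3LYP-D3(BJ)/def2-SVP throughout, and the kind of energy is electronic. The barrier of this step is 12.8 kcal/mol in a conductor-like polarizable continuum model of acetonitrile, 11.5 kcal/mol in the SMD (solvation model based on density) continuum model of acetonitrile; the shift with the change of model is -1.3 kcal/mol. Looking at all 418 counted steps of this class, the median shift of the barrier is -1.0 kcal/mol; eight of ten lie between -1.5 kcal/mol and -0.5 kcal/mol; this step is one of the counted; it lies within that span. With a further step of the class in view, take 1.0 kcal/mol off the value in the conductor-like model of acetonitrile, and the result estimates that step's barrier in the SMD model of acetonitrile; the margin on that is 0.5 kcal/mol, the span's greatest distance from the median; the margin is as wide as the shift scatters in the class and says nothing of a model's accuracy. On the present step 12.8 kcal/mol less 1.0 kcal/mol comes out at 11.8 kcal/mol; the barrier computed in the SMD model of acetonitrile is 11.5 kcal/mol, a distance of 0.3 kcal/mol, inside the margin; had nothing been taken off, 1.3 kcal/mol would lie between the two.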